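How high is the barrier of this reaction, and which of the numbers quoted for it is "the barrier"?

Let us start with the drawing: `O=c1o[cH:4][cH:1][cH:8][cH:2]1.C[Si](C)(C)O[CH:3]=[CH2:6]>>C[Si](C)(C)O[C@@H:3]1[C@@H:4]2OC(=O)[C@@H:2]([CH:8]=[CH:1]2)[CH2:6]1`. In the ring of the left-hand molecule, C4 sits next to the ring oxygen and C2 sits next to the carbonyl carbon, with C1 and C8 between them. On the alkene, C3 carries the trimethylsilyloxy group and C6 is a methylene end. Two bonds form, C2-C6 and C4-C3. In the drawn product C6-C3 drops to a single bond and C8-C1 rises to a double bond, and the lactone group stays in place as a bridge. As drawn, from left to right, this step is a Diels-Alder reaction of a 2-pyrone with an alkene.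

What might one say from the structures alone? One would expect the ring to charge a price, since its conjugation would be sacrificed on the way up. The forecaster expected the electron-rich enol ether to lower the barrier again. For the energy of the whole step, the forecaster reasoned that two new single bonds at the cost of two pi bonds would release energy. It thought the lost ring conjugation would give some of that back. It also thought the oxygen of the alkene partner would lose its enol conjugation.

Now to the calculation. Your question has several correct answers, depending on the zero, the level and the medium you count with, so let us take them one at a time. To fix terms, the level is ωB97M-V/def2-TZVP//B3LYP-D3(BJ)/def2-SVP in the gas phase and the energies are given in electronic energy, unless something else is named; a barrier is counted from the separated molecules. The step has to cross a barrier of 23.8 kcal/mol in electronic energy above the separated molecules at ωB97M-V/def2-TZVP//B3LYP-D3(BJ)/def2-SVP in the gas phase. As for that climb, the blind forecast of 20.0 kcal/mol for the barrier in electronic energy above the separated molecules at ωB97M-V/def2-TZVP//B3LYP-D3(BJ)/def2-SVP in the gas phase lies 3.8 kcal/mol under the calculated value.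

Where else can the count begin? The two partners also form a complex, and that minimum is a starting point of its own. From there the step has to cross a barrier of 29.6 kcal/mol in electronic energy above the complex of the two partners at ωB97M-V/def2-TZVP//B3LYP-D3(BJ)/def2-SVP in the gas phase. The level that produced the geometries allows the same comparison of the two zeros. Counted from the complex of the two partners the barrier in electronic energy at B3LYP-D3(BJ)/def2-SVP in the gas phase is 8.8 kcal/mol higher than counted from the separated molecules. Keep basis-set superposition in mind: with a double-zeta basis, partners that sit close use each other's basis functions, so the complex and the saddle point both come out a few kcal/mol too low relative to the separated molecules.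

Next comes the level of theory, with every structure kept as it was. Keeping the structures of the saddle point and of the minima on both sides as B3LYP-D3(BJ)/def2-SVP gave them, the barrier in electronic energy above the separated molecules in the gas phase is 17.1 kcal/mol at B3LYP-D3(BJ)/def2-SVP, 18.6 kcal/mol at M06-2X/6-31G(d), 23.3 kcal/mol at M06-2X/def2-TZVP, 26.4 kcal/mol at ωB97X-D/def2-TZVP and 23.8 kcal/mol at ωB97M-V/def2-TZVP. Each of those figures can also be read as a shift from the first one. Set against B3LYP-D3(BJ)/def2-SVP, M06-2X/6-31G(d)//B3LYP-D3(BJ)/def2-SVP raises the barrier, counted from the separated molecules, by 1.5 kcal/mol, both in electronic energy in the gas phase, and set against B3LYP-D3(BJ)/def2-SVP, M06-2X/def2-TZVP//B3LYP-D3(BJ)/def2-SVP raises the barrier, counted from the separated molecules, by 6.2 kcal/mol, both in electronic energy in the gas phase. The remaining comparison is this one: set against B3LYP-D3(BJ)/def2-SVP, ωB97X-D/def2-TZVP//B3LYP-D3(BJ)/def2-SVP raises the barrier, counted from the separated molecules, by 9.3 kcal/mol, both in electronic energy in the gas phase.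

Last comes the surrounding medium. Going from the gas phase to a conductor-like polarizable continuum model of toluene at B3LYP-D3(BJ)/def2-SVP, in electronic energy, raises the barrier, counted from the separated molecules, by 1.4 kcal/mol, and going from the gas phase to the SMD (solvation model based on density) continuum model of toluene at B3LYP-D3(BJ)/def2-SVP, in electronic energy, raises the barrier, counted from the separated molecules, by 1.1 kcal/mol. The second solvent comes through two models as well. Going from the gas phase to a conductor-like polarizable continuum model of acetonitrile at B3LYP-D3(BJ)/def2-SVP, in electronic energy, raises the barrier, counted from the separated molecules, by 2.5 kcal/mol, and going from the gas phase to the SMD (solvation model based on density) continuum model of acetonitrile at B3LYP-D3(BJ)/def2-SVP, in electronic energy, raises the barrier, counted from the separated molecules, by 1.7 kcal/mol.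

Where does the step lead? The path ends in a -23.0 kcal/mol reaction energy in electronic energy between the minima at the two ends of the path at ωB97M-V/def2-TZVP//B3LYP-D3(BJ)/def2-SVP in the gas phase. The same step also has a -16.2 kcal/mol reaction energy in electronic energy between the minima at the two ends of the path at B3LYP-D3(BJ)/def2-SVP in the gas phase. The relaxed molecules show a -28.8 kcal/mol reaction energy in electronic energy between the separate, relaxed molecules of the two sides at ωB97M-V/def2-TZVP//B3LYP-D3(BJ)/def2-SVP in the gas phase. The blind forecast of -20.0 kcal/mol for the reaction energy in electronic energy between the separate, relaxed molecules of the two sides at ωB97M-V/def2-TZVP//B3LYP-D3(BJ)/def2-SVP in the gas phase lies 8.8 kcal/mol over the calculated value.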